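`COC(OC)[C@@H:6]1[CH2:4][C@@H:8]2[CH:7]=[CH:11][C@H:2]1[CH:3]=[CH:10]2`

Look at what stays the same in both reactions. You have the same bicyclic skeleton with two carbon-carbon double bonds, and the same two bonds break, C8-C4 and C2-C6. Benzene leaves, and C6-C4 rises to a double bond in the alkene that remains.

What is different? One group, the group on C6. The dimethoxymethyl member, `COC(OC)[C@@H:6]1[CH2:4][C@H:8]2[CH:10]=[CH:3][C@@H:2]1[CH:11]=[CH:7]2`, carries a dimethoxymethyl group there; the trifluoroacetyl member, `O=C([C@@H:6]1[CH2:4][C@H:8]2[CH:10]=[CH:3][C@@H:2]1[CH:11]=[CH:7]2)C(F)(F)F`, carries a trifluoroacetyl group. You see that the change sits directly on an atom that loses a bond, and that same atom is one end of C6-C4. Now put your questions: how high is the barrier in each member, and what happens to each breaking bond at the transition state?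

Let us start with the energy. Barriers are counted from the reactant at its lowest located minimum; unless something else is named they are given in electronic energy, in the gas phase, at ωB97M-V/def2-TZVP//B3LYP-D3(BJ)/def2-SVP. Take the pair side by side: going from the trifluoroacetyl member to the dimethoxymethyl member raises the barrier in electronic energy above the reactant at its lowest located minimum at ωB97M-V/def2-TZVP//B3LYP-D3(BJ)/def2-SVP in the gas phase by 8.6 kcal/mol, from 26.8 kcal/mol to 35.4 kcal/mol.

Now go to the two transition states. By bond order is meant the Wiberg bond order in the IAO basis, by charge the IAO charge, at B3LYP-D3(BJ)/def2-SVP. Which bond do you ask about at once? C2-C6, the one that ends on the carbon carrying the group. C2-C6 at the transition state of the trifluoroacetyl member, 2.38 Å, is longer than that bond at the transition state of the dimethoxymethyl member, 2.13 Å. And C8-C4, which runs from C4, the neighbour of C6? C8-C4 at the transition state of the trifluoroacetyl member, 1.81 Å, is shorter than that bond at the transition state of the dimethoxymethyl member, 2.07 Å. Now look inside each member: how far has each bond come? C2-C6 and C8-C4 are about equally far along at the transition state of the dimethoxymethyl member, while C2-C6 is further along than C8-C4 at the transition state of the trifluoroacetyl member. Where do the two saddle points stand on the path? The transition state is central in both members.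

What about the charge on the two carbons of the alkene? The charge on C6 at the transition state of the dimethoxymethyl member, -0.16 e, is more positive than that at the transition state of the trifluoroacetyl member, -0.21 e, and the charge on C4 at the transition state of the trifluoroacetyl member, -0.23 e, is more positive than that at the transition state of the dimethoxymethyl member, -0.27 e. And the atoms at the other ends of the breaking bonds? The two members are about the same in the charge on C8 and the charge on C2, all at the transition state.

Where does the step end? The reaction energy in electronic energy between the separate, relaxed molecules of the two sides at ωB97M-V/def2-TZVP//B3LYP-D3(BJ)/def2-SVP in the gas phase for the dimethoxymethyl member, 2.2 kcal/mol, is higher than that for the trifluoroacetyl member, -0.7 kcal/mol.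

Does the barrier go along with the C2-C6 distance in this pair? In this pair the lower barrier in electronic energy above the reactant at its lowest located minimum at ωB97M-V/def2-TZVP//B3LYP-D3(BJ)/def2-SVP in the gas phase goes with the longer C2-C6 distance at the transition state.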